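How close can somebody come to this step's barrier and transition state with only the structures to go on?

Start with what the forecaster could see: the two structures, the bonds that change, the level, the medium and the question asked. It could see no number of the calculation. You should look at the same drawing, so here is the step: `COc1ccc(/[CH:1]=[CH:8]/[CH2:7][S@@:4](C)=[O:6])cc1>>COc1ccc([C@@H:1]([CH:8]=[CH2:7])[O:6][S:4]C)cc1`.

The step drawn here, read from left to right, is a [2,3]-sigmatropic rearrangement of an allylic sulfoxide or selenoxide (the Mislow-Evans type).

Let us read the drawing patiently. On the left, C1 and C8 share a double bond, and C1 carries the ring with the methoxy group. C7 links C8 to S4, and S4 carries O6 and a methyl group. On the right, O6 sits on C1, while S4 keeps O6 and its methyl group and has parted from C7. So the C1-O6 bond forms and the C7-S4 bond breaks. C1-C8 drops to a single bond, C8-C7 rises to a double bond, and S4-O6 drops to a single bond. The atoms C1, C8, C7, S4 and O6 make up the ring of five atoms at the transition state.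

The forecaster reasoned that the methoxy group should stabilize any positive charge developing at C1. It argued that this would pull the barrier down. Against that, the forecaster argued that the reactant would give up the conjugation between its ring and the C1-C8 double bond. It judged that the sulfenate ester would be less stable than the sulfoxide. The forecaster concluded that these effects would balance in one estimate of the barrier. For the geometry, the forecaster reasoned that the C7-S4 distance should exceed the C1-O6 distance because a sulfur bond would be longer and softer. It pictured bond formation and cleavage as advancing in balance, and it concluded that the transition state would be central.

Now for the calculation, and one convention comes ahead of any energy: unless the sentence names something else, read every energy as enthalpy at ωB97M-V/def2-TZVP on geometries from B3LYP-D3(BJ)/def2-SVP in the gas phase and every barrier as measured from the minimum at the reactant end of the path.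

The climb from the sulfoxide comes out as a barrier of 23.7 kcal/mol at ωB97M-V/def2-TZVP//B3LYP-D3(BJ)/def2-SVP in the gas phase, in enthalpy, above the minimum at the reactant end of the path. The blind forecast of 22.0 kcal/mol for the barrier in enthalpy above the minimum at the reactant end of the path at ωB97M-V/def2-TZVP//B3LYP-D3(BJ)/def2-SVP in the gas phase was 1.7 kcal/mol too low, which counts as a hit. The path as a whole closes with a 3.3 kcal/mol reaction energy at ωB97M-V/def2-TZVP//B3LYP-D3(BJ)/def2-SVP in the gas phase, in enthalpy, between the minima at the two ends of the path.

Next, the geometry. The new bond to oxygen ends with a C1-O6 distance of 1.44 Å at the product end of the path, and the optimised structure on the way there has a C1-O6 distance of 2.07 Å at the transition state. The forecast of 2.05 Å for C1-O6 was 0.02 Å too short, which counts as a hit.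

The breaking bond starts from a C7-S4 distance of 1.90 Å at the reactant end of the path, and the same structure has a C7-S4 distance of 2.60 Å at the transition state. The forecast of 2.35 Å for C7-S4 was 0.25 Å too short.

That leaves the question of how far the bonds have come, and for it, by bond order is meant the Wiberg bond order in the IAO basis, by charge the IAO charge, at B3LYP-D3(BJ)/def2-SVP. The two bonds that form and break stand at a C1-O6 bond order of 0.35 at the transition state and a C7-S4 bond order of 0.27. Beside them come a C8-C7 bond order of 1.57, a C1-C8 bond order of 1.34 and an S4-O6 bond order of 1.15.

On the sulfur-oxygen pair, the charges begin with 1.02 e on S4 at the reactant end of the path and -0.87 e on O6. They continue with 0.62 e on S4 at the transition state and -0.69 e on O6.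

Put as progress, C1-O6 has made 35% of its change in bond order, and C7-S4 has made 66% of its change in bond order. C7-S4 is further along than C1-O6 at the transition state. So bond formation and cleavage are less in balance than the forecaster pictured. The two forming and breaking bonds have made 51% of their change in bond order on average at the transition state. The blind forecast that the transition state would be central holds: this is a central transition state.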